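`Cc1cc[c:6]([C@@H:3]2[CH2:1][CH2:4][C@@H:7]([CH3:8])[CH2:5][CH2:2]2)n1-c1cc(-c2ccccc2)sc1C(=O)O`

From its phenyl end, the drawing runs through a thiophene ring that also bears a carboxylic acid, then into a pyrrole ring attached through its nitrogen, with a methyl group on a carbon beside that nitrogen. The opposite carbon beside the nitrogen, C6, is bonded to C3 of a cyclohexane ring, and the methyl carbon C8 sits on C7 of the same ring. The moving part is this ring, C3-C2-C5-C7-C4-C1. No bond forms or breaks: this is a cyclohexane ring passing out of its chair. In the chair, C6 on C3 is equatorial and C8 on C7 is equatorial. Both energies and geometries are those of a neural network potential named OrbMol v2.

The forecaster read the substituents on the opposite ring carbons, C3 and C7, as a comfortable arrangement with no axial strain to release, and began from the cost of the bare ring: staggered bonds lost on the way to a crest like a half-chair, then a twist-boat keeping part of that torsional strain. The methyl group C8 was judged a passive rider. In a twist-boat, both substituted carbons seemed able to hold their groups clear of any severe axial contact, which left the end energy near the parent ring value, perhaps a little below it, as the twist form eased gauche contact between the bulky ring at C6 and the ring carbons C1 and C2. The pyrrole, with its crowded thiophene, was taken to rotate with difficulty and to stand almost perpendicular to its neighbour. Its contacts with the hydrogens on C1 and C2 were thought to change little if the flattening took place away from C3, around C2-C5 and C4-C1, and the forecaster supposed that the path would take this easier course. The barrier was accordingly placed near the parent value, with only a small increase from the substituted carbons resisting torsional change.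

From the chair the ring goes over to a twist-boat. In the chair the total pucker of the ring is 0.57 Å, at the transition state 0.59 Å, in the twist-boat 0.80 Å. Energies are gas-phase electronic energy, measured from the starting minimum, if nothing else is said. The path out of the starting minimum crosses a barrier of 11.8 kcal/mol in electronic energy. The path was followed from a single initial conformer. The guess for the barrier in electronic energy, 10.8 kcal/mol, ended up 1.0 kcal/mol too low. The same crossing amounts to 12.2 kcal/mol as the free energy of activation at 298 K (Grimme's treatment of low modes). The step ends 6.3 kcal/mol above its start in electronic energy. For the end minus the start in electronic energy the guess was 5.9 kcal/mol, 0.4 kcal/mol too low. The potential was trained to match ωB97M-V/def2-TZVPD. In free energy at 298 K the end lies at 6.7 kcal/mol against the start. Other ways out of this chair, and the other chair, were not computed.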